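`CS[C:7](=[S:1])[O:9][CH2:8][CH2:4]c1ccncc1`

The thiocarbonyl sulfur S1 sits on C7, which also carries a methylthio group and the ester oxygen O9. O9 is bonded to the methylene carbon C8, and C8 is bonded to C4, which bears a pyridine ring and the hydrogen H4. The reaction as drawn is `CS[C:7](=[S:1])[O:9][CH2:8][CH2:4]c1ccncc1>>CS[C:7]([SH:1])=[O:9].c1cc([CH:4]=[CH2:8])ccn1`. H4-S1 forms, while H4-C4 and C8-O9 break. C4-C8 rises to a double bond, O9-C7 rises to a double bond, and C7-S1 drops to a single bond. S1, H4, C4, C8, O9 and C7 form a ring of six atoms at the transition state. The step drawn here, read from left to right, is a Chugaev elimination.

From the structures, one would expect the pyridine ring on C4 to conjugate with the forming alkene. The forecaster reasoned that the electron-poor ring would make H4 more acidic than a plain benzylic hydrogen. The forecaster thought the pyridine ring would take the barrier slightly below that of an unactivated alkyl case. Transfer of H4 to the large soft sulfur S1 should be facile. The forecaster expected H4-S1 to be largely formed before C8-O9 had substantially broken. The forecaster judged the transition state to be central overall. The path should run in one stage, through a single transition state and with no intermediate.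

The level is B3LYP-D3(BJ)/def2-SVP in the gas phase and the energies are given in electronic energy, unless something else is named; a barrier is counted from the minimum at the reactant end of the path. Bond orders are Wiberg bond orders in the IAO basis. For H4 and for C8-O9, at 1% of the stretch of the path in which the bonds change the electronic energy at B3LYP-D3(BJ)/def2-SVP in the gas phase is 18.1 kcal/mol above the minimum at the reactant end of the path, with H4-S1 at 2.22 Å (bond order 0.05), H4-C4 at 1.10 Å (0.87), C8-O9 at 1.52 Å (0.86).

Where does the transition state lie? The transition state comes at 50% of the stretch of the path in which the bonds change. The blind forecast that the transition state would be central holds: the three forming and breaking bonds have made 47% of their change in bond order at the transition state, on average: by that measure (under 40% early, over 60% late) it is central; where it lies on the way, in per cent of the stretch, is another measure.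

The climb to that point comes out as a 43.3 kcal/mol barrier in electronic energy above the minimum at the reactant end of the path at ωB97M-V/def2-TZVP//B3LYP-D3(BJ)/def2-SVP in the gas phase. Along the path itself, the calculation gives a 37.5 kcal/mol barrier in electronic energy above the minimum at the reactant end of the path at B3LYP-D3(BJ)/def2-SVP in the gas phase. The blind forecast of 33.0 kcal/mol for the barrier in electronic energy above the minimum at the reactant end of the path at B3LYP-D3(BJ)/def2-SVP in the gas phase came out 4.5 kcal/mol too low.

Bond by bond, H4-S1 is half changed at 54% of the stretch of the path in which the bonds change, H4-C4 is half changed at 52% of that stretch and C8-O9 is half changed at 46% of that stretch. Turning to the sequence, the blind forecast that H4-S1 would change before C8-O9 along the path has the numbers leaning against it: they put C8-O9 ahead, though not by enough on every measure for a firm call.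

Attention now goes to the former H4 on S1 and to O9, where at 77% of the stretch of the path in which the bonds change the electronic energy at B3LYP-D3(BJ)/def2-SVP in the gas phase is 24.4 kcal/mol above the minimum at the reactant end of the path, with H4-S1 at 1.36 Å (bond order 0.86), H4-C4 at 1.80 Å (0.09), C8-O9 at 2.16 Å (0.10). The point at 77% of that stretch is not the path's end: its energy stands 20.7 kcal/mol above the minimum at the product end of the path. The step has a reaction energy in electronic energy between the minima at the two ends of the path at B3LYP-D3(BJ)/def2-SVP in the gas phase that comes to 3.7 kcal/mol. The blind forecast that the path would run in one stage holds: the path has a single stage.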